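The forecaster could see the structures and the bonds that change, and it could see no number of any calculation. The step is drawn as `C(C)(c1nnc2n1c(Br)c(Sc1c(F)cc(cc1)F)[c:7](c2)[Cl:3])C.[n-:5]1cccc1>>c1[n:5](-[c:7]2cc3nnc(n3c(Br)c2Sc2c(cc(F)cc2)F)C(C)C)ccc1.[Cl-:3]`.

What happens here is an attack of an anionic nucleophile on an aromatic carbon that bears a halogen.

In the substrate C7 is a ring carbon bearing Cl3, and next to it stands the ring carbon that bears sulfur. In the pyrrolide, a ring of five atoms, N5 carries the formal negative charge. C7-N5 forms and C7-Cl3 breaks.

How high should the barrier be? The forecaster reasoned that the fused ring was electron poor. It thought that the triazole nitrogens pulled density from the six-membered ring. The forecaster argued, mistakenly, that the charge could not go directly onto a pyridine-type nitrogen, when in fact resonance can carry it onto one in the triazole ring. It judged the activation real but modest. It thought the pyrrolide a fairly weak nucleophile because its charge was spread around its ring. The forecaster judged chloride a decent leaving group but no outstanding one. The forecaster inferred a figure for the barrier from these judgements.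

What should the transition state look like? The forecaster pictured the carbon-nitrogen bond there as largely formed but long. It reasoned that a weak nucleophile would need the chloride to begin leaving. The carbon-chlorine bond was thought to be clearly stretched for that reason. The forecaster assumed a length for each bond on these grounds.

Now the calculation. Energies and coordinates were produced by OrbMol v2, a neural network potential. In what comes now, energies are gas-phase electronic energy, counted from the complex of both partners, where nothing else is named.

How high is the barrier, then? The attack of N5 on C7 meets a barrier of 10.5 kcal/mol. The blind forecast of 17.0 kcal/mol for the barrier proved 6.5 kcal/mol too high. The step as a whole has a reaction energy that comes to -34.1 kcal/mol from start to end of the path, the products staying together as one complex. The path began from one starting conformer.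

What does the saddle point look like? Bond orders (Wiberg) and charges are from GFN2-xTB. Across the two partners, the pyrrolide has given up charge at the saddle point, and the substrate has taken up charge at the transition state.

Take the new bond. The saddle point shows a C7-N5 distance of 2.01 Å at the transition state. The forecast of 1.80 Å for C7-N5 turned out 0.21 Å too short. The same picture carries a C7-N5 bond order of 0.37, and the product side has C7-N5 at 1.41 Å at the end of the path.

There remains the bond to chlorine. The saddle point carries a C7-Cl3 bond order of 0.94 at the saddle. The reactant side shows C7-Cl3 of length 1.73 Å at the reactant end, and the saddle point shows a C7-Cl3 length of 1.77 Å in the transition state. The guess of 2.15 Å for C7-Cl3 turned out 0.38 Å too long. The potential imitates ωB97M-V with def2-TZVPD. One shift fitted to DFT on related steps lowered the energy of the saddle point by three tenths of a kcal/mol.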